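Good morning, everyone, and look with me at the left side of `O=C(O)[C@@H:3]1[CH:1]=[CH:9][CH2:2]1>>O=C(O)/[CH:3]=[CH:1]/[CH:9]=[CH2:2]`. The carboxylic acid group sits on C3, and C3 also carries one hydrogen. Its four neighbours all differ, and the drawing marks C3 as a stereocentre. Next to it stands C1, one end of the ring's double bond; the other end is C9. Each of these two carbons carries one hydrogen. C2 is the methylene carbon, and it closes the ring by joining C9 to C3.

How big is that ring? Count the atoms: C3, C1, C9, C2. That makes four, so the reactant is a cyclobutene with a carboxylic acid group on one of its two saturated carbons.

Now go to the right side. What do you find? An open chain of four carbons, with the same carboxylic acid group on C3 at one end and a methylene end at C2 at the other. The ring is gone. Which bond went with it? C3 and C2 are joined on the left and have no bond on the right, so C3-C2 breaks. What happens to the other ring bonds? C3-C1 is single on the left and double on the right, so C3-C1 rises to a double bond. C9-C2 rises to a double bond in the same way. C1-C9 drops to a single bond. So one bond breaks, no bond forms, and the product is a diene carrying the acid group. C3 is a stereocentre no longer. Every hydrogen stays on its carbon, and the acid group is drawn alike on both sides.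

All of this happens in one step, across one saddle point, and at the transition state the acid's carbonyl group is s-cis to the forming C3-C1 double bond. How high is that saddle point?

Each number in a solvent rests on single points at the gas-phase geometries, in electronic energy at B3LYP-D3(BJ)/def2-SVP, and is set against the gas phase; the barrier is counted from the minimum at the reactant end of the path; up to 0.5 kcal/mol counts as about the same. The ring opening has a barrier of 30.4 kcal/mol in the gas phase. The conductor-like model leaves the barrier unchanged to the tenth of a kcal/mol in acetonitrile and leaves it unchanged to the tenth of a kcal/mol in toluene: both count as about the same as in the gas phase. SMD raises the barrier by 0.8 kcal/mol in acetonitrile and raises it by 0.7 kcal/mol in toluene. Between the conductor-like model and SMD the barrier differs most for acetonitrile: by 0.8 kcal/mol, SMD's being the higher. The charges are IAO charges. The labelled atoms are the ring carbons as drawn, with C3 bearing the carboxylic acid group, C1 and C9 at the ring's double bond and C2 the methylene carbon; at them C3-C2 breaks, C3-C1 and C9-C2 each rise to a double bond, and C1-C9 drops to a single bond. Signs aside, the labelled atoms bear about as much charge at the transition state as at the reactant end of the path: within 0.10 e. Take the 8,461 steps computed alike whose labelled atoms bear about as much charge, signs aside, at the transition state, within 0.10 e: in every 100 of them acetonitrile in the conductor-like model lowers the barrier in 54, leaves it about the same in 33 and raises it in 13; this step is among the 33 with about the same barrier; in SMD acetonitrile raises this step's barrier.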